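`CC(C)[C@@H:2]([CH2:9][CH:3]=[CH2:8])[CH:6]=[CH2:4]>>CC(C)/[CH:2]=[CH:6]/[CH2:4][CH2:8][CH:3]=[CH2:9]`

`CS[C@@H:2]([CH2:9][CH:3]=[CH2:8])[CH:6]=[CH2:4]>>CS/[CH:2]=[CH:6]/[CH2:4][CH2:8][CH:3]=[CH2:9]`

The two reactions shown share their class: either one, taken from left to right as drawn, is a Cope rearrangement.

Same in both: the isopropyl member and the methylthio member carry the same six labelled carbons and change the same bonds, so one account does for the pair. Left-hand side: an open chain running C8, C3, C9, C2, C6, C4, with double bonds at both ends, C8-C3 and C6-C4. Right-hand side: an open chain running C2, C6, C4, C8, C3, C9. New on the right is the single bond C8-C4; C9-C2 is gone. C8-C3 drops to a single bond, and so does C6-C4. C3-C9 rises to a double bond, and so does C2-C6. The one group that differs is isopropyl in the isopropyl member, methylthio in the methylthio member. On both sides it sits directly on C2, an atom whose bonds change: on the left C2 holds C9-C2, on the right it is an end of the double bond C2-C6.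

Both reaction energies are defined alike: the difference between the reactant and the product, each at its lowest located minimum, with the left-hand side subtracted; reaction energies are ranked with their signs, the more negative being the lower, and not ranked at 1.0 kcal/mol or less apart; only the level changes; the reaction energies stay electronic and in the gas phase; structures are not part of the comparison: reactants and products are those optimised at B3LYP-D3(BJ)/def2-SVP for both levels.

At B3LYP/def2-SVP the isopropyl member shows a reaction energy of -5.4 kcal/mol, the methylthio member one of -3.1 kcal/mol; the two differ by 2.3 kcal/mol, with the isopropyl member the lower.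

For the reaction energy at B3LYP-D3(BJ)/def2-SVP the calculation returns -2.7 kcal/mol for the isopropyl member and -0.7 kcal/mol for the methylthio member: a difference of 2.0 kcal/mol, and the isopropyl member lies lower.

Run the methylthio member's reaction forwards and the isopropyl member's backwards, on paper: the energy of that exchange is the methylthio member's reaction energy less the isopropyl member's.

The shifts from B3LYP/def2-SVP to B3LYP-D3(BJ)/def2-SVP are +2.7 kcal/mol (the isopropyl member) and +2.4 kcal/mol (the methylthio member); the difference was +2.3 kcal/mol and becomes +2.0 kcal/mol: a change of 0.3 kcal/mol.

From 192 reactions of this class 249 pairs were formed and counted: this change of level shifts a reaction energy by 1.2 kcal/mol and the difference within a pair by 0.9 kcal/mol, median sizes; in eight pairs out of ten the difference changes by at most 1.7 kcal/mol; for the 201 pairs that can be ranked at B3LYP/def2-SVP, the ranking at B3LYP-D3(BJ)/def2-SVP is the same in 160, reversed in 2 and too close to call in 39; this pair was itself counted.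

In the case of one more pair from this class, the difference at B3LYP/def2-SVP serves as the estimate at B3LYP-D3(BJ)/def2-SVP, to within 1.7 kcal/mol eight times out of ten; in 160 of the 201 ranked pairs the lower member stays the same; single reaction energies are shifted more, but less than twice as much: 1.2 kcal/mol against 0.9 kcal/mol in the median; agreement between the two settings is counted; the accuracy of either level is a separate matter.

The rule, applied to this pair, misses by 0.3 kcal/mol, within the 1.7 kcal/mol allowed; at B3LYP/def2-SVP as at B3LYP-D3(BJ)/def2-SVP, the lower reaction energy belongs to the isopropyl member.

How often such an estimate holds was counted on some computed cases of the class; for further cases it may hold less often.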